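`N#CC[N:2]=[N+:4]=[N-:3].CN(C)C(=O)[CH:7]=[CH2:6]`

Two bonds have to be made: N2-C6 forms and N3-C7 forms. Nothing is broken outright. I start from that and read the rest off the structures.

The azide is `N#CC[N:2]=[N+:4]=[N-:3]`. N2 carries the cyanomethyl group, N4 is the middle nitrogen with the positive formal charge, N3 is the terminal one with the negative formal charge. The alkene is `CN(C)C(=O)[CH:7]=[CH2:6]`. C6 is the methylene end, C7 bears the dimethylamide carbonyl group. I pair the ends. N2 goes to C6, N3 goes to C7. The substituted nitrogen meets the unsubstituted carbon.

What happens to the bonds in between? C6-C7 drops to a single bond. N2-N4 drops to a single bond. In the product `CN(C)C(=O)[C@@H:7]1[N:3]=[N:4][N:2](CC#N)[CH2:6]1` the formal charges are gone, and C7 is now a stereocentre. The product holds one ring, made of N2, N4, N3, C7 and C6.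

At the saddle point the reacting atoms form a ring of five atoms, and the amide carbonyl group is s-cis to the reacting C6-C7 double bond. That much I can fix without an energy.

Now the open questions. How high is the barrier? How does the number differ from one level to the next?

I need a convention: energies are given in electronic energy at B3LYP-D3(BJ)/def2-SVP in the gas phase, unless something else is named, and a barrier is counted from the separated molecules. The saddle point and the minima on both sides were optimised at that level, and the other levels are single points on those structures.

I take the geometry's own level as the start. The calculation finds a barrier of 7.5 kcal/mol in electronic energy above the separated molecules at B3LYP-D3(BJ)/def2-SVP in the gas phase. For the whole step I get a reaction energy of -33.3 kcal/mol in electronic energy between the separate, relaxed molecules of the two sides at B3LYP-D3(BJ)/def2-SVP in the gas phase.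

Next level by name. Here the computed value is a barrier of 9.8 kcal/mol in electronic energy above the separated molecules at M06-2X/6-31G(d)//B3LYP-D3(BJ)/def2-SVP in the gas phase. As for the shift, in electronic energy in the gas phase, the change from B3LYP-D3(BJ)/def2-SVP to M06-2X/6-31G(d)//B3LYP-D3(BJ)/def2-SVP raises the barrier, counted from the separated molecules, by 2.3 kcal/mol. The step as a whole has a reaction energy of -39.8 kcal/mol in electronic energy between the separate, relaxed molecules of the two sides at M06-2X/6-31G(d)//B3LYP-D3(BJ)/def2-SVP in the gas phase.

One level is left. The saddle point now stands at a barrier of 15.6 kcal/mol in electronic energy above the separated molecules at ωB97X-D/def2-TZVP//B3LYP-D3(BJ)/def2-SVP in the gas phase. The products lie at a reaction energy of -32.6 kcal/mol in electronic energy between the separate, relaxed molecules of the two sides at ωB97X-D/def2-TZVP//B3LYP-D3(BJ)/def2-SVP in the gas phase. Against the starting level, in electronic energy in the gas phase, the change from B3LYP-D3(BJ)/def2-SVP to ωB97X-D/def2-TZVP//B3LYP-D3(BJ)/def2-SVP raises the barrier, counted from the separated molecules, by 8.1 kcal/mol.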